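In `NC1OC1[CH2:4][OH:1]>>NC1OC1[CH:4]=[O:1].[H][H]`, H1-H4 forms, C4-H4 breaks and O1-H1 breaks. A hydrogen-hydrogen bond forms, a carbon-hydrogen bond breaks, a hydrogen-oxygen bond breaks and a carbon-oxygen single bond becomes a double bond: this step and the other members of its class, steps that start from one molecule, taken from two public data sets and computed anew, share this pattern of bonds. In the steps of one class the same bonds change and the same ones share an atom; the members have at most 9 non-hydrogen atoms. The starting material, `NC1OC1[CH2:4][OH:1]`, is an epoxide: a three-membered ring of two carbons and one oxygen. One ring carbon carries an amino group and one hydrogen; the other ring carbon carries one hydrogen and the side chain. That side chain is a primary alcohol, with the methylene carbon C4 joined to the ring and bearing the hydroxyl oxygen O1. C4 holds two hydrogens, H4 and one that has no label, beside its bonds to the ring carbon and to O1. O1 holds H1 and is joined to C4. The two hydrogens come from neighbouring atoms of this one molecule, H4 from the carbon and H1 from the oxygen, and they end up as dihydrogen, `[H][H]`. At the saddle point the reacting atoms C4, O1, H1 and H4 form a ring of four atoms. The organic product, `NC1OC1[CH:4]=[O:1]`, is an aldehyde: O1 is bare of hydrogen, C4 keeps one hydrogen, and C4-O1 rises to a double bond. One level throughout, B3LYP-D3(BJ)/def2-SVP, geometries and harmonic frequencies included; 298.15 K, an ideal gas at 1 atm; in this class one molecule passes through the saddle point; each barrier is taken from the minimum at the reactant end of the path. A free energy of activation holds more than the electronic barrier: the changes in zero-point energy and thermal enthalpy, and the entropy change times minus the temperature. -6.5 kcal/mol: that is the correction of this step, whose barrier is 92.2 kcal/mol in electronic energy and 85.7 kcal/mol in free energy. By itself the entropy term is -0.1 kcal/mol: on one molecule's way to the saddle point, translation and nearly all rotation stay as they were. Counted over 102 of the class's steps, the correction has a median of -5.9 kcal/mol; the middle four fifths reach from -6.9 kcal/mol to -5.4 kcal/mol; the step told here lies inside that range. On a further step of the class take 5.9 kcal/mol off the electronic barrier and keep a margin of 1.0 kcal/mol: that held in at least four of five counted steps. For this step the median correction gives 86.3 kcal/mol, the computed barrier 85.7 kcal/mol: a gap of 0.6 kcal/mol, inside the margin.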